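In the reaction as drawn, `O=[C:1]=[C:5](Cl)Cl.C[C:7]#[CH:4]>>C[C:7]1=[CH:4][C:5](Cl)(Cl)[C:1]1=O`, two chlorine atoms sit on C5 of the ketene, C5 is joined by a double bond to C1, and C1 carries the oxygen; in the alkyne, C7 carries a methyl group and C4 carries a hydrogen atom.

The step drawn here, read from left to right, is a [2+2] cycloaddition of a ketene with an alkyne to a cyclobutenone.

The left side holds two molecules: the ketene, with its two adjacent double bonds meeting at C1, and the alkyne, with a triple bond between C7 and C4. The right side holds one molecule, the cyclobutenone, whose ring has four members, all of them carbon. Two bonds are new on the product side: C5-C4 joins the chlorine-bearing carbon of the ketene to the hydrogen-bearing carbon of the alkyne, and C1-C7 joins the carbonyl carbon to the methyl-bearing carbon. No connection between two atoms is gone altogether. C5-C1 drops to a single bond, and C7-C4, a triple bond in the alkyne, stands as a double bond in the product.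

Each reaction energy is the difference between the separate, relaxed molecules of the two sides: what the product side has, less what the reactant side has; in this class two molecules become one; the geometries, the harmonic frequencies and the energies all come from one level, B3LYP-D3(BJ)/def2-SVP in the gas phase. The electronic reaction energy of this step, -57.0 kcal/mol, becomes -53.4 kcal/mol with zero-point energy: the correction amounts to +3.6 kcal/mol. Every vibration keeps some energy even at absolute zero, its zero-point energy; one molecule made from two has more vibrations than the two had together. Whatever the class, over 22,029 computed steps in which two molecules become one, the largest with 28 non-hydrogen atoms, the median correction is +4.5 kcal/mol, four in five from +3.4 kcal/mol to +5.6 kcal/mol; for a similar step of a class not counted here: add 4.5 kcal/mol to its electronic reaction energy; margin 1.1 kcal/mol. That margin comes from the classes counted, most of them cycloadditions, and holds less often outside them. Among 76 counted steps of this class the median correction is +4.0 kcal/mol; +3.5 kcal/mol to +5.2 kcal/mol holds four in five; the step told here stands inside that range. On a further step of the class the estimate of the reaction energy with zero-point energy is its electronic reaction energy plus 4.0 kcal/mol, give or take 1.2 kcal/mol, that range's farthest reach from its median; the two margins come from how far the corrections scatter; the error of the level itself is in neither. For this step the count of molecules alone leads to -52.5 kcal/mol, the calculation to -53.4 kcal/mol: a gap of 0.9 kcal/mol, inside the count's margin of 1.1 kcal/mol. With the class's median instead, -57.0 kcal/mol plus 4.0 kcal/mol makes -53.0 kcal/mol, 0.4 kcal/mol away from the computed -53.4 kcal/mol, inside the class's margin of 1.2 kcal/mol; of the two the class's rule lands nearer.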